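The cyclobutyl member: `C[C:4](=[O:10])[C:9](C1CCC1)=[C:6]=[O:8].FC(F)(F)[CH:1]=[O:5]>>C[C:4]1=[C:9](C2CCC2)[C:6](=[O:8])[O:5][C@@H:1](C(F)(F)F)[O:10]1`

The trifluoromethyl member: `C[C:4](=[O:10])[C:9](C(F)(F)F)=[C:6]=[O:8].FC(F)(F)[CH:1]=[O:5]>>C[C:4]1=[C:9](C(F)(F)F)[C:6](=[O:8])[O:5][C@@H:1](C(F)(F)F)[O:10]1`

One class holds both reactions shown: taken from left to right as drawn, either one is a [4+2] cycloaddition of an alpha-oxoketene with a carbonyl compound to a 1,3-dioxin-4-one.

One change separates the two: the group on C9 is a cyclobutyl ring in the cyclobutyl member and a trifluoromethyl group in the trifluoromethyl member. Everything else in these notes goes for both. Left-hand side: two molecules. One is the alpha-oxoketene, where C4 carries a methyl group and is double-bonded to O10, and C9 joins C4 to the ketene carbon C6, which is double-bonded to O8. The other is an aldehyde, with C1 double-bonded to O5 and bearing a hydrogen and a trifluoromethyl group of its own; this molecule is the partner in both members. Right-hand side: one molecule, built around a six-membered ring that runs C4, C9, C6, O5, C1, O10 and back to C4. New on the right are O10-C1 and C6-O5, the two bonds that close this ring. O10-C4 drops to a single bond, C9-C6 drops to a single bond, C1-O5 drops to a single bond, and C4-C9 rises to a double bond. The group that varies is on C9 on both sides, so it sits directly on an atom whose bonds change. That atom is next to C6, one end of the new C6-O5 bond, while O10 and C1 lie further off.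

A reaction energy is, for both members, the difference between the separate, relaxed molecules of the two sides, left-hand side subtracted from right-hand side; the same structures, optimised at B3LYP-D3(BJ)/def2-SVP, are used for both kinds of energy, and the harmonic frequencies come from that level; which member has the lower, that is the more negative, reaction energy is said only for differences above 1.0 kcal/mol; what is compared throughout is the reaction energy at B3LYP-D3(BJ)/def2-SVP in the gas phase; the conditions behind a free energy are an ideal gas at 1 atm for each molecule, and 298.15 K; where two molecules become one, the free motion of two is traded for vibration in one, and the entropy so lost puts the reaction energy in free energy above the electronic one.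

Taken in electronic energy, the reaction energy is -36.0 kcal/mol in the cyclobutyl member's case and -34.4 kcal/mol in the trifluoromethyl member's; the cyclobutyl member's reaction energy is the lower of the two, by 1.6 kcal/mol.

The cyclobutyl member has a reaction energy of -16.0 kcal/mol in free energy, the trifluoromethyl member one of -15.4 kcal/mol; with a difference of 0.6 kcal/mol no lower member is named.

The difference, the trifluoromethyl member's reaction energy less the cyclobutyl member's, is what a formal exchange would cost or give: the trifluoromethyl member's reaction forwards together with the cyclobutyl member's backwards.

On going from electronic energy to free energy the reaction energy of the cyclobutyl member shifts by +20.0 kcal/mol, the one of the trifluoromethyl member by +19.0 kcal/mol; the difference reads +1.6 kcal/mol in electronic energy and +0.6 kcal/mol in free energy and so changes by 1.0 kcal/mol.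

From 468 reactions of this class 824 pairs were formed and counted: the median shift of a reaction energy is 19.7 kcal/mol in size, the median change of a difference 0.4 kcal/mol; eight in ten differences change by 0.8 kcal/mol or less; of 551 pairs with a lower member in electronic energy, that member is still the lower in free energy in 498, the other one in 3, and the call is too close in 50; this pair is part of that count.

For one more pair from the class, take the difference as it stands in electronic energy and use that value in free energy: eight pairs out of ten stay within 0.8 kcal/mol; in 498 of the 551 ranked pairs the lower member stays the same; the 0.4 kcal/mol of a difference compares with 19.7 kcal/mol for a reaction energy on its own: at least double; whether the harmonic treatment is right in itself, these counts do not say.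

Held against that rule, this pair's difference changes by 1.0 kcal/mol, outside the rule's 0.8 kcal/mol; the cyclobutyl member lies lower in electronic energy, while in free energy no lower member can be named.

How often such an estimate holds was counted on some computed cases of the class; for further cases it may hold less often.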